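Student: In `CC(=O)OC[C:2]1=[C:4](C)[N:3](C)[C:5](=[O:8])[C:9]1=[O:6]>>CC(=O)OC[C:2](/[C:4](C)=[N:3]/C)=[C:9]=[O:6].[C-:5]#[O+:8]`, which bonds are made and broken, and what stands on each side?

Tutor: Two bonds break, N3-C5 and C5-C9, and no new pair of atoms is joined. As drawn, from left to right, this step is a loss of carbon monoxide from a pyrrole-2,3-dione to an imidoylketene. The reactant `CC(=O)OC[C:2]1=[C:4](C)[N:3](C)[C:5](=[O:8])[C:9]1=[O:6]` is a five-membered ring of C2, C4, N3, C5 and C9. C5 and C9 are neighbouring carbonyl carbons, with O8 on C5 and O6 on C9. C2-C4 is the carbon-carbon double bond of the ring. N3 carries a methyl group, C4 carries a methyl group, and C2 carries an acetoxymethyl group. With both of its ring bonds gone, C5 departs with O8 as carbon monoxide, `[C-:5]#[O+:8]`, which has a formal negative charge on C5 and a formal positive charge on O8. C5-O8 rises to a triple bond. The other four ring atoms make up the open chain of the imidoylketene `C/[N:3]=[C:4](\C)[C:2](=[C:9]=[O:6])COC(C)=O`. N3-C4 rises to a double bond, which gives the imine unit. C2-C4 drops to a single bond, and C9-C2 rises to a double bond. C9 is now the ketene carbon, with double bonds to C2 and O6.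

By reaction energy is meant the difference between the separate, relaxed molecules of the two sides; the geometries come from B3LYP-D3(BJ)/def2-SVP and stay the same at both levels; all energies are electronic energies in the gas phase. The reaction energy of this step is 44.0 kcal/mol at B3LYP-D3(BJ)/def2-SVP, 33.5 kcal/mol at ωB97M-V/def2-TZVP: the reaction energy shifts by -10.5 kcal/mol. Among the 226 steps counted for this class, the same change of level shifts the reaction energy by -10.5 kcal/mol in the median, by -11.2 kcal/mol to -9.6 kcal/mol in eight of ten; this step, one of those counted, lies inside that span. For a further step of this class, the reaction energy at ωB97M-V/def2-TZVP is estimated as the one at B3LYP-D3(BJ)/def2-SVP less 10.5 kcal/mol, give or take 0.9 kcal/mol, as far as that span reaches from the median; it is the shift's spread that the margin measures: how near either level comes to the true value is another matter. Worked on this step, 44.0 kcal/mol less 10.5 kcal/mol makes 33.5 kcal/mol: the value at ωB97M-V/def2-TZVP, to the tenth.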